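Let us begin with the groups that sit on the reacting atoms. On the left of the board we have `C1C[N+:6]([O-:8])=[CH:9]C1`, a five-membered ring. In it N6 bears a formal positive charge and carries O8, which bears a formal negative charge, and N6 is double-bonded to C9, a ring carbon with one hydrogen. Beside it we have `CO[C:7](C)=[CH2:4]`, where C7 carries a methoxy group and a methyl group, and C4 is a bare methylene end. The whole step reads `C1C[N+:6]([O-:8])=[CH:9]C1.CO[C:7](C)=[CH2:4]>>CO[C@@:7]1(C)[O:8][N:6]2CCC[C@H:9]2[CH2:4]1`.

As drawn, from left to right, this step is a 1,3-dipolar cycloaddition of a nitrone to an alkene.

We see that C9-C4 and O8-C7 form, while C9-N6 and C4-C7 each drop to a single bond. The transition state we are looking at is the exo one. Endo and exo go by the alkene's methyl group here, and not by its ether group.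

What height should we write down? The forecaster reasoned that the methoxy group on C7 would push electron density onto C4. It expected C9 to reach for C4 first, with the bond from O8 to C7 trailing. The forecaster judged that this uneven bond making and a good orbital match between the partners would keep the barrier down. For the other end of the path, the forecaster reasoned that trading two pi bonds for two new single bonds would pay well. It expected the ring fusion and the lost delocalisation of the nitrone to temper that gain.

Time to put energies on the board. What follows is electronic energy at ωB97M-V/def2-TZVP on geometries from B3LYP-D3(BJ)/def2-SVP in the gas phase, with each barrier counted from the separated molecules, wherever nothing else is named.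

The calculation finds a 14.0 kcal/mol barrier above the separated molecules, in electronic energy at ωB97M-V/def2-TZVP//B3LYP-D3(BJ)/def2-SVP in the gas phase. The blind forecast of 12.0 kcal/mol for the barrier in electronic energy above the separated molecules at ωB97M-V/def2-TZVP//B3LYP-D3(BJ)/def2-SVP in the gas phase came out 2.0 kcal/mol too low, which counts as a hit.

Now we walk through the kinds of energy. Zero-point energy is the energy of vibration that every molecule keeps even in its lowest vibrational state. With that term on the board we have a 15.2 kcal/mol barrier above the separated molecules, in electronic energy with zero-point energy at ωB97M-V/def2-TZVP//B3LYP-D3(BJ)/def2-SVP in the gas phase. Enthalpy comes next, as a 14.6 kcal/mol barrier above the separated molecules, in enthalpy at ωB97M-V/def2-TZVP//B3LYP-D3(BJ)/def2-SVP in the gas phase. Free energy brings us to a 28.3 kcal/mol barrier above the separated molecules, in free energy (harmonic, 1 atm) at ωB97M-V/def2-TZVP//B3LYP-D3(BJ)/def2-SVP in the gas phase. Treating the low modes after Grimme, we write a 28.7 kcal/mol barrier above the separated molecules, in free energy (low modes after Grimme, 1 atm) at ωB97M-V/def2-TZVP//B3LYP-D3(BJ)/def2-SVP in the gas phase. Back with the harmonic treatment, moving the standard state gives a 26.4 kcal/mol barrier above the separated molecules, in free energy (harmonic, 1 M) at ωB97M-V/def2-TZVP//B3LYP-D3(BJ)/def2-SVP in the gas phase. With the low modes after Grimme at that standard state we arrive at a 26.8 kcal/mol barrier above the separated molecules, in free energy (low modes after Grimme, 1 M) at ωB97M-V/def2-TZVP//B3LYP-D3(BJ)/def2-SVP in the gas phase.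

So far each count has started from the separated molecules. The two partners also form a complex, and that minimum is a starting point of its own. From there the count gives a 19.0 kcal/mol barrier above the complex of the two partners, in electronic energy at ωB97M-V/def2-TZVP//B3LYP-D3(BJ)/def2-SVP in the gas phase. Zero-point energy makes it a 19.1 kcal/mol barrier above the complex of the two partners, in electronic energy with zero-point energy at ωB97M-V/def2-TZVP//B3LYP-D3(BJ)/def2-SVP in the gas phase. Enthalpy from the same zero comes to an 18.2 kcal/mol barrier above the complex of the two partners, in enthalpy at ωB97M-V/def2-TZVP//B3LYP-D3(BJ)/def2-SVP in the gas phase. Free energy from the complex stands as a 20.9 kcal/mol barrier above the complex of the two partners, in free energy (harmonic, 1 atm) at ωB97M-V/def2-TZVP//B3LYP-D3(BJ)/def2-SVP in the gas phase. The low modes after Grimme give a 20.4 kcal/mol barrier above the complex of the two partners, in free energy (low modes after Grimme, 1 atm) at ωB97M-V/def2-TZVP//B3LYP-D3(BJ)/def2-SVP in the gas phase.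

Where does the step lead? The product side comes with a reaction energy of -36.0 kcal/mol between the separate, relaxed molecules of the two sides, in electronic energy at ωB97M-V/def2-TZVP//B3LYP-D3(BJ)/def2-SVP in the gas phase. The blind forecast of -30.0 kcal/mol for the reaction energy in electronic energy between the separate, relaxed molecules of the two sides at ωB97M-V/def2-TZVP//B3LYP-D3(BJ)/def2-SVP in the gas phase came out 6.0 kcal/mol too high. The path itself has a reaction energy of -30.5 kcal/mol between the minima at the two ends of the path, in electronic energy at ωB97M-V/def2-TZVP//B3LYP-D3(BJ)/def2-SVP in the gas phase. We also note a reaction energy of -23.4 kcal/mol between the minima at the two ends of the path, in electronic energy at B3LYP-D3(BJ)/def2-SVP in the gas phase.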